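`CC(=O)[N:9]=[S@@:3](C(F)(F)F)[CH2:7][C:2](C)=[CH2:6]`

Look at what sits around the reacting atoms: you find a trifluoromethyl group on sulfur S3, an acetyl group on nitrogen N9, and a methyl group on C2, the middle carbon of the allyl fragment. Write the reaction out with its labels: `CC(=O)[N:9]=[S@@:3](C(F)(F)F)[CH2:7][C:2](C)=[CH2:6]>>CC(=O)[N:9]([CH2:6][C:2](C)=[CH2:7])[S:3]C(F)(F)F`. The step drawn here, read from left to right, is a [2,3] rearrangement of an allyl sulfilimine to an N-allyl sulfenamide. What are the two molecules? On the left you have `[CH2:6]=[C:2](C)[CH2:7][S@@:3](=[N:9]C(C)=O)C(F)(F)F`, the sulfilimine, an open chain with no formal charges as drawn, in which S3 is doubly bonded to nitrogen and carries the allyl fragment through the methylene carbon C7. On the right you have `[CH2:7]=[C:2](C)[CH2:6][N:9]([S:3]C(F)(F)F)C(C)=O`, the sulfenamide, also an open chain with no formal charges, in which sulfur and nitrogen are joined by a single bond. Which bond is new on the product side? C6-N9 forms, and C6 is the methylene end that is doubly bonded to C2 on the left. Which bond is gone? C7-S3 breaks. Inside the allyl fragment, C2-C7 rises to a double bond and C6-C2 drops to a single bond. What do the two ends carry? C6 and C7 each bear two hydrogens. S3 is drawn as a stereocentre on the left, and on the right it has two neighbours. The geometries, the harmonic frequencies and the energies all come from one level, B3LYP-D3(BJ)/def2-SVP in the gas phase; in this class one molecule becomes another; both reaction energies are differences between the reactant and the product, each at its lowest located minimum, product side less reactant side. A correction of +1.3 kcal/mol leads from this step's reaction energy of -36.4 kcal/mol in electronic energy to -35.1 kcal/mol with zero-point energy. Zero-point energy is what vibrations hold even at absolute zero, and the correction is its change from the reactant side to the product side; the number of molecules stays the same, so no free motion is traded for vibration: the correction comes from vibrations that have grown stiffer or softer. Across all classes, over 17,607 computed steps in which one molecule becomes another (none larger than 26 non-hydrogen atoms), the corrections have 0.0 kcal/mol as their median, and four in five of them lie from -0.9 kcal/mol to +1.9 kcal/mol; without a class to go by, the rule by the count of molecules gives the estimate: the electronic reaction energy itself, with a margin of 1.9 kcal/mol. In this one class 70 steps are counted: median correction +1.1 kcal/mol, four fifths of them between +0.6 kcal/mol and +1.3 kcal/mol; the step told here stands at the upper end of that range. On a further step of the class the estimate of the reaction energy with zero-point energy is its electronic reaction energy plus 1.1 kcal/mol, with a margin of 0.5 kcal/mol, that range's farthest reach from its median, which covers at least four in five of the counted steps; neither margin says how accurate a reaction energy is at this level: each measures the spread of the correction. On this step the rule by the count of molecules adds nothing: -36.4 kcal/mol against -35.1 kcal/mol computed, 1.3 kcal/mol apart, inside the count's margin of 1.9 kcal/mol. The class's rule yields -36.4 kcal/mol plus 1.1 kcal/mol, that is -35.3 kcal/mol, and leaves 0.2 kcal/mol to the computed -35.1 kcal/mol: inside the class's margin of 0.5 kcal/mol; here the class's rule comes nearer. The def2-SVP basis is too small for the bonds of oxidised sulfur. This step's electronic reaction energy is better taken from ωB97M-V/def2-TZVP, which on the same geometries gives -29.2 kcal/mol.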